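Three bonds have to be dealt with in `C[O:9][C:8](=O)[CH2:7][N:3]=O`: O9-N3 forms, while C7-N3 breaks and C8-O9 breaks. The whole change reads `C[O:9][C:8](=O)[CH2:7][N:3]=O>>O=[C:8]=[CH2:7].C[O:9][N:3]=O`.

What do the drawn structures say about the atoms involved? The methoxy oxygen O9 sits on the ester carbon C8, C8 carries the methylene carbon C7, and C7 carries the nitroso nitrogen N3. O9 and N3 are thus the two ends of a chain of four atoms. Once O9 is joined to N3 and both are cut loose from carbon, the molecule falls into two parts: `[CH2:7]=[C:8]=O`, in which C7-C8 rises to a double bond, and `CON=O`, which takes the methoxy group and the nitroso group along.

What shape does the saddle point have? In the optimised structure the reacting atoms O9, C8, C7 and N3 form a ring of four atoms. The geometries of this saddle point and of the minima on both sides of it were found at B3LYP-D3(BJ)/def2-SVP in the gas phase; every other level named below is a single point on those geometries.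

How high is the barrier, and how much does the number depend on the level at which it is evaluated? A convention comes before any energy: barriers are counted from the minimum at the reactant end of the path; unless something else is named they are given in electronic energy, in the gas phase, at B3LYP-D3(BJ)/def2-SVP.

With that settled, the step has a barrier in electronic energy above the minimum at the reactant end of the path at B3LYP-D3(BJ)/def2-SVP in the gas phase that comes to 47.5 kcal/mol.

What does the same step cost without the dispersion term? The single points give a barrier in electronic energy above the minimum at the reactant end of the path at B3LYP/def2-SVP//B3LYP-D3(BJ)/def2-SVP in the gas phase that comes to 48.0 kcal/mol. Next in the series stands a barrier in electronic energy above the minimum at the reactant end of the path at M06-2X/def2-TZVP//B3LYP-D3(BJ)/def2-SVP in the gas phase that comes to 58.2 kcal/mol. The remaining level yields a barrier in electronic energy above the minimum at the reactant end of the path at ωB97M-V/def2-TZVP//B3LYP-D3(BJ)/def2-SVP in the gas phase that comes to 54.9 kcal/mol.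

Where do the two fragments lie relative to the starting ester? At the geometry's own level the calculation finds a 26.2 kcal/mol reaction energy in electronic energy between the minima at the two ends of the path at B3LYP-D3(BJ)/def2-SVP in the gas phase. Leaving out the dispersion term leads to a 24.6 kcal/mol reaction energy in electronic energy between the minima at the two ends of the path at B3LYP/def2-SVP//B3LYP-D3(BJ)/def2-SVP in the gas phase. Then come a 28.7 kcal/mol reaction energy in electronic energy between the minima at the two ends of the path at M06-2X/def2-TZVP//B3LYP-D3(BJ)/def2-SVP in the gas phase and a 26.6 kcal/mol reaction energy in electronic energy between the minima at the two ends of the path at ωB97M-V/def2-TZVP//B3LYP-D3(BJ)/def2-SVP in the gas phase.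

How do the barriers stand against the geometry's own level? As for the dispersion term, at B3LYP-D3(BJ)/def2-SVP, in electronic energy, the D3(BJ) dispersion term moves the barrier, counted from the minimum at the reactant end of the path, by 0.5 kcal/mol, which counts as about the same. For the second level, in electronic energy in the gas phase, the change from B3LYP-D3(BJ)/def2-SVP to M06-2X/def2-TZVP//B3LYP-D3(BJ)/def2-SVP raises the barrier, counted from the minimum at the reactant end of the path, by 10.7 kcal/mol. For the third, in electronic energy in the gas phase, the change from B3LYP-D3(BJ)/def2-SVP to ωB97M-V/def2-TZVP//B3LYP-D3(BJ)/def2-SVP raises the barrier, counted from the minimum at the reactant end of the path, by 7.4 kcal/mol.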